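The bonds to be made and broken stand in the reaction as drawn, `O=c1o[cH:8][cH:9][cH:3][c:5]1Cl.CC(C)(C)[C:6]#[CH:7]>>CC(C)(C)[C:6]1=[CH:7][C@@H:8]2OC(=O)[C@@:5]1(Cl)[CH:3]=[CH:9]2`. As drawn, from left to right, this step is a Diels-Alder reaction of a 2-pyrone with an alkyne. Two bonds form, C5-C6 and C8-C7, and each joins a ring carbon of the pyrone to one end of the alkyne. No connection between atoms is lost. On the left stand two molecules. The pyrone is a six-membered ring of five carbons and one oxygen, with a carbonyl group on the carbon between the ring oxygen and C5. The alkyne is a terminal one, with its triple bond between C6 and C7. On the right stands one bicyclic molecule. C6-C7, a triple bond in the alkyne, drops to a double bond. C5-C3 and C9-C8, drawn as double bonds in the pyrone, each drop to a single bond. C3-C9, drawn as a single bond in the pyrone, rises to a double bond. The chlorine sits on C5, the ring oxygen and a hydrogen on C8, the tert-butyl group on C6, and a hydrogen on C7. In the product, C5 and C8 are the bridgehead carbons, linked by three bridges of two atoms each: C6 and C7, C3 and C9, and the ring oxygen with the carbonyl carbon. The product is drawn with a defined configuration at C5 and C8. The class is one in which two molecules become one; each reaction energy is the difference between the separate, relaxed molecules of the two sides: what the product side has, less what the reactant side has; a single level serves throughout, B3LYP-D3(BJ)/def2-SVP in the gas phase, for geometries and harmonic frequencies too. This step's reaction energy: -34.0 kcal/mol in electronic energy, -30.0 kcal/mol with zero-point energy; the correction is +4.0 kcal/mol. Joining two molecules into one turns part of their free motion into vibrations; each vibration holds zero-point energy even at absolute zero, and the product side carries more of that energy. Over 22,029 computed steps of every class in which two molecules become one (up to 28 non-hydrogen atoms), +4.5 kcal/mol is the median correction, and from +3.4 kcal/mol to +5.6 kcal/mol lie four in five; where no class is known, add 4.5 kcal/mol to the electronic reaction energy and keep a margin of 1.1 kcal/mol. That margin comes from the classes counted, most of them cycloadditions, and holds less often outside them. Set apart as this class, 389 counted steps show a median correction of +4.1 kcal/mol, with +3.7 kcal/mol to +4.6 kcal/mol for four in five; the step told here stands inside that range. With the class known, add 4.1 kcal/mol to a further step's electronic reaction energy to get the one with zero-point energy, with a margin of 0.5 kcal/mol (how far that range reaches from its median); both margins are on the correction between the two kinds of energy, neither on the level's own error. For this step the coarser estimate is -29.5 kcal/mol, the computed value -30.0 kcal/mol: 0.5 kcal/mol away, inside the coarser rule's margin of 1.1 kcal/mol. By the class's median, -34.0 kcal/mol plus 4.1 kcal/mol, the estimate for this step is -29.9 kcal/mol: a gap of 0.1 kcal/mol to the computed -30.0 kcal/mol, inside the class's margin of 0.5 kcal/mol; of the two the class's rule lands nearer.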